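I start with the bonds to make and break, and I write the step down: `C[C:4](=[CH2:9])[C-:8](c1cccc(F)c1)[N+:5](C)=[CH2:7]>>C[C:4]1=[C:8](c2cccc(F)c2)[N:5](C)[CH2:7][CH2:9]1`. C7-C9 is the new bond. It joins two methylene ends: C7 is double-bonded to N5, and C9 is double-bonded to C4. Nothing breaks outright. N5-C7 drops to a single bond. C4-C9 drops to a single bond. C8-C4 rises to a double bond. I walk the chain again to be sure: C9, C4, C8, N5, C7, and the new bond closes it back on C9. The product therefore has a five-membered ring. Now the charges as drawn. The reactant carries a formal minus on C8 and a formal plus on N5. The product carries neither. One methyl group stays on N5, the other stays on C4, and the fluorophenyl ring stays on C8.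

The step drawn here, read from left to right, is a 1,5-electrocyclisation of a C-vinyl azomethine ylide.

What do I need now? How high is the saddle point above the reactant? From where do I count it? How far does the number move when I change the level on the same geometries? And where does the step end, in energy?

Now the energies. The setting, unless another is named: electronic energy, ωB97M-V/def2-TZVP//B3LYP-D3(BJ)/def2-SVP, the gas phase, with a barrier measured from the reactant at its lowest located minimum. I go to the saddle point. The climb comes out as a 10.0 kcal/mol barrier in electronic energy above the reactant at its lowest located minimum at ωB97M-V/def2-TZVP//B3LYP-D3(BJ)/def2-SVP in the gas phase.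

This is one molecule, with no second partner to count from. The end of the path itself is a starting point of its own, so I count from there too. Counted that way, the climb is an 8.5 kcal/mol barrier in electronic energy above the minimum at the reactant end of the path at ωB97M-V/def2-TZVP//B3LYP-D3(BJ)/def2-SVP in the gas phase.

Next I hold the geometries still and vary only the level. The barrier in electronic energy above the reactant at its lowest located minimum in the gas phase, always with the saddle point and the minima on both sides as optimised at B3LYP-D3(BJ)/def2-SVP, comes to 11.0 kcal/mol at B3LYP-D3(BJ)/def2-SVP, 11.1 kcal/mol at B3LYP-D3(BJ)/6-31G(d), 12.0 kcal/mol at M06-2X/def2-TZVP, 10.8 kcal/mol at ωB97X-D/6-311+G(d,p) and 10.0 kcal/mol at ωB97M-V/def2-TZVP. I take the shifts one by one, each against the geometry's own level. In electronic energy in the gas phase, the change from B3LYP-D3(BJ)/def2-SVP to B3LYP-D3(BJ)/6-31G(d)//B3LYP-D3(BJ)/def2-SVP moves the barrier, counted from the reactant at its lowest located minimum, by 0.1 kcal/mol: the two values count as about the same. Next, in electronic energy in the gas phase, the change from B3LYP-D3(BJ)/def2-SVP to M06-2X/def2-TZVP//B3LYP-D3(BJ)/def2-SVP moves the barrier, counted from the reactant at its lowest located minimum, by 1.0 kcal/mol: the two values count as about the same. Then, in electronic energy in the gas phase, the change from B3LYP-D3(BJ)/def2-SVP to ωB97X-D/6-311+G(d,p)//B3LYP-D3(BJ)/def2-SVP moves the barrier, counted from the reactant at its lowest located minimum, by 0.2 kcal/mol: the two values count as about the same.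

Where does the step lead? I look at the two ends of the path, the open chain on one side and the ring on the other. The step shows a reaction energy of -46.3 kcal/mol in electronic energy between the minima at the two ends of the path at B3LYP-D3(BJ)/def2-SVP in the gas phase. The closure has a reaction energy of -52.2 kcal/mol in electronic energy between the minima at the two ends of the path at ωB97M-V/def2-TZVP//B3LYP-D3(BJ)/def2-SVP in the gas phase.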